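How close can somebody come to this transition state with nothing but the structures to go on?

Start with what the forecaster had in hand. It could see the structures, the bonds that change, the level, the medium and what was asked. It could see no number of the calculation. Let us look at the same drawing with the same eyes.

The step as drawn is `CC(C)[C:9]1=[C:6](C)[CH2:5]N(C)[CH2:7]1>>CC(C)[c:9]1[c:6](C)[cH:5]n(C)[cH:7]1.[H][H]`.

As drawn, from left to right, this step is a loss of dihydrogen from a five-membered ring (a 1,4-elimination across the ring).

Walk round the ring of the reactant: C5 is bonded to the nitrogen, the nitrogen to C7, C7 to C9, C9 to C6, and C6 back to C5. The double bond of the reactant lies between C9 and C6. The nitrogen carries a methyl group, C6 carries another methyl group, and C9 carries an isopropyl group. H5 is bonded to C5 and H7 is bonded to C7, so the two carbons that give up hydrogen both stand next to the nitrogen. H7-C7 breaks, C5-H5 breaks and H7-H5 forms, and that new bond is the dihydrogen on the right of the arrow.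

What would a reader of that drawing make of it? The forecaster reasoned that the two carbon-hydrogen bonds would lengthen in step while H7-H5 formed between them. It argued that two strong bonds would have to break while the new bond was only partly made, so the step should need real activation. The nitrogen lone pair should weaken the neighbouring carbon-hydrogen bonds. The aromatic ring of the product should help as well. The forecaster judged that these two effects would bring the barrier down a little from an all-carbon case. A transition state of this kind should be roughly central. The forecaster pictured the carbon-hydrogen bonds as clearly stretched, and it expected H7-H5 to be still longer than its final value. It put a figure on the barrier and on each of those distances.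

Now we can open the calculation and take the questions one at a time. Here the level is ωB97X-D/def2-TZVP//B3LYP-D3(BJ)/def2-SVP in the gas phase, energies are told in electronic energy and a barrier is measured from the reactant at its lowest located minimum, save where something else is named.

The balance between the two sides of the arrow comes to this: a reaction energy that comes to 9.0 kcal/mol in electronic energy between the separate, relaxed molecules of the two sides at ωB97X-D/def2-TZVP//B3LYP-D3(BJ)/def2-SVP in the gas phase.

For the climb itself, the calculation gives a 50.2 kcal/mol barrier in electronic energy above the reactant at its lowest located minimum at ωB97X-D/def2-TZVP//B3LYP-D3(BJ)/def2-SVP in the gas phase. The blind forecast of 46.0 kcal/mol for the barrier in electronic energy above the reactant at its lowest located minimum at ωB97X-D/def2-TZVP//B3LYP-D3(BJ)/def2-SVP in the gas phase was 4.2 kcal/mol too low.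

Next, look at the geometry, beginning with the bond that is being made. The free molecule at the close of the step has H7-H5 measuring 0.76 Å at the product end of the path, and the saddle point has H7-H5 measuring 1.11 Å at the transition state. The forecast of 1.05 Å for H7-H5 was 0.06 Å too short, which counts as a hit.

Now the two bonds being broken. The optimised reactant has H7-C7 measuring 1.12 Å at the reactant end of the path and C5-H5 measuring 1.12 Å. The saddle point has H7-C7 measuring 1.51 Å at the transition state and C5-H5 measuring 1.51 Å. The forecast of 1.45 Å for C5-H5 was 0.06 Å too short, which counts as a hit.

Distances are one ruler, and electron counts give us a second. For those, charges are IAO charges and bond orders are Wiberg bond orders in the IAO basis, at B3LYP-D3(BJ)/def2-SVP. The saddle point carries a bond order of 0.40 for H7-H5 at the transition state, a bond order of 0.47 for H7-C7 and a bond order of 0.47 for C5-H5. Inside the ring, the same structure has a bond order of 1.18 for C7-C9, a bond order of 1.19 for C6-C5 and a bond order of 1.60 for C9-C6.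

You may also want to follow one departing hydrogen and its carbon. H7 has 0.09 e on H7 at the reactant end of the path and then -0.03 e on H7 at the transition state. Its carbon partner has -0.13 e on C7 at the reactant end of the path and then -0.10 e on C7 at the transition state.

That leaves the overall look of the transition state, and here we need the path as a whole. The path runs in one stage, and along the path H7-C7 and C5-H5 change together. Measured as progress, H7-H5 has covered 40% of the way to its product bond order at the transition state. H7-C7 has covered 49% of the way to its product bond order, and C5-H5 has covered 48% of the way to its product bond order. H7-C7 and C5-H5 are about equally far along at the transition state. On average the three forming and breaking bonds stand at 46% of their change in bond order at the transition state. The blind forecast that the transition state would be central holds: this is a central transition state.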